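Student: The same N-vinyl formamide can rearrange in two ways; what separates the two channels, and how high is each barrier?

Tutor: Let us begin with the reactant as drawn, `[CH2:9]=[CH:4][NH:2][CH:6]=[O:7]`. The nitrogen N2 carries one hydrogen and sits between two unsaturated groups. On one side is the formyl carbon C6, double-bonded to the oxygen O7. On the other side is the vinyl carbon C4, double-bonded to the terminal methylene carbon C9. Either group can be shifted off the nitrogen, and that is the fork.

In channel 2 the formyl group changes its place: `O=[CH:6][NH:2][CH:4]=[CH2:9]>>[H]/[N:2]=[CH:4]\[CH2:9][CH:6]=O`. N2-C6 breaks and C6-C9 forms. In the product N2-C4 is drawn as a double bond and C4-C9 as a single bond, with an aldehyde group at the far side of the methylene carbon. The reacting atoms N2, C4, C9 and C6 form a ring of four atoms at the transition state.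

In channel 1 the vinyl group changes its place: `C=[CH:4][NH:2][CH:6]=[O:7]>>[H]/[N:2]=[CH:6]/[O:7][CH:4]=C`. N2-C4 breaks and C4-O7 forms. In the product N2-C6 is drawn as a double bond and C6-O7 as a single bond, and the vinyl group hangs on oxygen. Here too the reacting atoms, N2, C6, O7 and C4, form a ring of four atoms at the transition state.

What the channels share, then, is one bond to nitrogen given up, one new bond made at the far atom of the neighbouring double bond, and an imine in the product. They differ in which group is handed over and in the atom that receives it, carbon or oxygen. Three questions are open. How far has each bond come at each saddle point? How is the charge spread there? How high are the barriers?

A word on the quantities comes next: charges are IAO charges and bond orders are Wiberg bond orders in the IAO basis, at B3LYP-D3(BJ)/def2-SVP on the data set's geometries. For channel 2 the calculation finds that C6-C9 stands at 54% of its change in bond order at the transition state of channel 2, and that N2-C6 stands at 42% of its change in bond order. For channel 1, C4-O7 stands at 50% of its change in bond order at the transition state of channel 1, and N2-C4 stands at 56% of its change in bond order. On the position of the saddle points, the transition state is central in both channels.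

Now the charges on the atoms of the ring. The saddle point of channel 2 shows C6 with a charge of 0.27 e at the transition state of channel 2, N2 with a charge of -0.28 e and C9 with a charge of -0.42 e. The other saddle point shows C4 with a charge of 0.09 e at the transition state of channel 1, N2 with a charge of -0.42 e and O7 with a charge of -0.40 e. The nitrogen is the one atom that gives up a bond in both channels, and side by side, the charge on N2 at the transition state of channel 1, -0.42 e, is more negative than that at the transition state of channel 2, -0.28 e.

Now the energies, with their convention: energies are given in electronic energy at B3LYP-D3/TZVP in the gas phase, unless something else is named, and a barrier is counted from the reactant as the data set optimised it on its own. The energies are the RGD1 data set's own, at B3LYP-D3/TZVP; the set assigned each saddle point to its reaction with a trained classifier and reports no path followed from any of them at a DFT level; bond orders and charges are ours, at B3LYP-D3(BJ)/def2-SVP on the data set's geometries. On the product sides, the reaction energy in electronic energy at B3LYP-D3/TZVP in the gas phase (between the molecules of the two sides, each as the data set optimised it on its own) on channel 2, 16.0 kcal/mol, is lower than that on channel 1, 23.3 kcal/mol. For the barriers, computed from the common reactant, going from channel 1 to channel 2 lowers the barrier in electronic energy at B3LYP-D3/TZVP in the gas phase (above the reactant as the data set optimised it on its own) by 10.5 kcal/mol, from 67.9 kcal/mol to 57.4 kcal/mol. The verdict of the calculation is that channel 2 has the lower barrier of the two channels told here.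

Does the charge on the nitrogen at the transition state go along with the barrier here? In this pair the lower barrier in electronic energy at B3LYP-D3/TZVP in the gas phase goes with the less negative charge on N2 at the transition state.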